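`COC(=O)CS[C:1]([O:9][CH2:3][CH:4]=[CH2:6])=[S:8]`

Take S8-C6 and O9-C3, the two bonds at stake in `COC(=O)CS[C:1]([O:9][CH2:3][CH:4]=[CH2:6])=[S:8]>>COC(=O)CS[C:1](=[O:9])[S:8][CH2:6][CH:4]=[CH2:3]`. The step drawn here, read from left to right, is a [3,3] rearrangement of an O-allylic thiono compound to the S-allylic thiolo compound, drawn as one step.

What is the molecule on the left? It is a dithiocarbonate with C1 at its centre. C1 is double-bonded to S8 and single-bonded to O9, and O9 carries an allyl group through its methylene carbon C3. Inside that allyl group, C3 is joined to C4 by a single bond, and C4 to the methylene end C6 by a double bond.

What is the molecule on the right? It is an isomer, again a dithiocarbonate around C1, with the allyl group on sulfur. S8-C6 forms, and O9-C3 breaks. C1-O9 rises to a double bond, making O9 a carbonyl oxygen, and S8-C1 drops to a single bond. In the chain, C4-C6 drops to a single bond and C3-C4 rises to a double bond, which leaves C3 as the methylene end.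

What else sits at the reacting atoms? C1 bears one further substituent, a sulfur atom joined to a methylene group, and that methylene group carries a methyl ester. C4 bears one hydrogen, and C3 and C6 bear two each.

By reaction energy is meant the difference between the reactant and the product, each at its lowest located minimum; the comparison is of electronic energies in the gas phase; the two levels differ in how the energy is computed, not in the structures: the geometries are those of B3LYP-D3(BJ)/def2-SVP. This step's reaction energy reads -13.4 kcal/mol at M06-2X/def2-TZVP and -14.5 kcal/mol at ωB97M-V/def2-TZVP: the reaction energy shifts by -1.1 kcal/mol. Within the class, over 344 counted steps, the shift has its median at -1.4 kcal/mol; -1.8 kcal/mol to -1.1 kcal/mol holds eight of ten; this step, one of those counted, lies at the upper end of that span. For a further step in this class, the class's rule gives that step's reaction energy at ωB97M-V/def2-TZVP as the one at M06-2X/def2-TZVP less 1.4 kcal/mol, with a margin of 0.4 kcal/mol, that span's farthest reach from its median; it is the shift's spread that the margin measures: how near either level comes to the true value is another matter. On this step: -13.4 kcal/mol less 1.4 kcal/mol gives -14.8 kcal/mol; at ωB97M-V/def2-TZVP the calculation gives -14.5 kcal/mol, 0.3 kcal/mol away, inside the margin.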